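Which bonds change in the step `COC(=O)C(C)(C)[c:5]1[n:1][s:8][c:6](=O)[o:4]1>>COC(=O)C(C)(C)[C:5]#[N+:1][S-:8].O=[C:6]=[O:4]`, and what stands on each side of it?

The step drawn here, read from left to right, is a loss of carbon dioxide from a 1,3,4-oxathiazol-2-one to a nitrile sulfide.

C5-O4 and S8-C6 break. No bond forms between atoms that are apart on the reactant side. C5-N1 rises to a triple bond, and C6-O4 rises to a double bond. The reactant is one neutral molecule built on a five-membered ring. Round that ring run C5, N1, S8, C6 and O4, and O4 is joined back to C5. C6 is a carbonyl carbon, with its doubly bonded oxygen outside the ring. At C5 sits a quaternary carbon that bears two methyl groups and a methyl ester group. The two breaks divide the ring atoms into two sets: C5, N1 and S8 end up in one molecule, C6 and O4 in the other. The product side therefore holds two molecules. One is the nitrile sulfide, an open chain that ends at S8, with a formal negative charge on S8 and a formal positive charge on N1. The other is carbon dioxide, in which C6 holds O4 and the former carbonyl oxygen.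

Both reaction energies are taken between the separate, relaxed molecules of the two sides, the reactant side's energy being taken off the product side's; everything here is at B3LYP-D3(BJ)/def2-SVP in the gas phase, the geometries and harmonic frequencies too; in this class one molecule becomes two; each species counts as an ideal gas at 1 atm, 298.15 K. This step has an electronic reaction energy of 17.7 kcal/mol; in free energy it stands at 2.8 kcal/mol: a correction of -14.9 kcal/mol. -13.6 kcal/mol is the entropy term by itself: splitting one molecule into two trades vibration for translation and rotation; zero-point energy and thermal enthalpy make up the other -1.3 kcal/mol of the correction. Taking every class together, over 8,144 computed steps in which one molecule becomes two, none larger than 24 non-hydrogen atoms, the corrections have their median at -15.1 kcal/mol; -17.1 kcal/mol to -13.3 kcal/mol holds four in five; so a step of no known class is estimated by its electronic reaction energy less 15.1 kcal/mol, with 2.0 kcal/mol as the margin. That margin comes from the steps counted, most of which lose a small molecule, and does not hold for every class: many steps that split a molecule take off about 18 kcal/mol. Narrowed to this class (261 counted steps) the median correction is -14.0 kcal/mol and four in five fall between -14.4 kcal/mol and -13.8 kcal/mol; this step's own correction lies under that range. The class's rule gives a further step's reaction energy in free energy as its electronic reaction energy less 14.0 kcal/mol, give or take 0.4 kcal/mol (how far that range reaches from its median); neither margin says how accurate a reaction energy is at this level: each measures the spread of the correction. This step by the coarser rule: 2.6 kcal/mol, against 2.8 kcal/mol from the calculation, a gap of 0.2 kcal/mol, inside that rule's margin of 2.0 kcal/mol. The class's rule on this step: 17.7 kcal/mol less 14.0 kcal/mol gives 3.7 kcal/mol, 0.9 kcal/mol from the computed 2.8 kcal/mol, outside the class's margin of 0.4 kcal/mol; here the coarser rule comes nearer.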